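The question is what happens, bond by bond, in the step `C[N:4]1[CH2:9][C:5](C)(C)[C:3]1=O>>C[N:4]=[C:3]=O.C[C:5](C)=[CH2:9]`, and how high its barrier is.

Two bonds break, C5-C3 and C9-N4. C5-C9 rises to a double bond, and N4-C3 rises to a double bond. The reactant contains a four-membered ring. N4 bears a methyl group, C3 bears the carbonyl oxygen, C5 bears two methyl groups, and C9 is a methylene carbon. The two breaking bonds share no atom, so the ring comes apart into two molecules: C5 and C9 stay joined in the alkene, N4 and C3 in the isocyanate. The step drawn here, read from left to right, is a [2+2] cycloreversion of a beta-lactam to an alkene and an isocyanate.

How long are the two breaking bonds at the saddle point? The ring starts with a C5-C3 distance of 1.55 Å at the reactant end of the path and a C9-N4 distance of 1.46 Å. The optimised saddle point has lengths of 1.92 Å for C5-C3 and 2.22 Å for C9-N4 at the transition state.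

Bond orders give the next measure, and charges are IAO charges and bond orders are Wiberg bond orders in the IAO basis, at B3LYP-D3(BJ)/def2-SVP. How far has each breaking bond come? The saddle point carries C5-C3 with a bond order of 0.42 at the transition state and C9-N4 with a bond order of 0.23. C5-C3 has made 53% of its change in bond order, and C9-N4 has made 77% of its change in bond order. C9-N4 is further along than C5-C3 at the transition state. The two breaking bonds have made 65% of their change in bond order on average at the transition state.

What of the two bonds that end up double? The same structure carries C5-C9 with a bond order of 1.36 and N4-C3 with a bond order of 1.57.

Where does the saddle point lie between reactant and products, and does an intermediate interrupt the path? This is a late transition state, and the path runs in one stage.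

What happens to the charge at the two ends of the bond between nitrogen and methylene carbon? The calculation has N4 with a charge of -0.19 e at the reactant end of the path and N4 with a charge of -0.41 e at the transition state. The carbon end has C9 with a charge of -0.14 e at the reactant end of the path and C9 with a charge of -0.09 e at the transition state.

Now the energy of the step: energies are given in enthalpy at ωB97M-V/def2-TZVP//B3LYP-D3(BJ)/def2-SVP in the gas phase and a barrier is counted from the minimum at the reactant end of the path, unless something else is named. How high is the climb? The calculation gives a barrier of 57.7 kcal/mol at ωB97M-V/def2-TZVP//B3LYP-D3(BJ)/def2-SVP in the gas phase, in enthalpy, above the minimum at the reactant end of the path.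

Where does the step end? It closes with a reaction energy of 12.2 kcal/mol at ωB97M-V/def2-TZVP//B3LYP-D3(BJ)/def2-SVP in the gas phase, in enthalpy, between the minima at the two ends of the path.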